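The step as drawn is `CCN(CCO)C(=O)c1cc2ccc[n:9]n2c1-c1cc(C)ccc1.C[CH2:2][Br:4]>>c1(cccc(-c2c(C(=O)N(CC)CCO)cc3n2[n+:9](ccc3)[CH2:2]C)c1)C.[Br-:4]`. The substrate is built on a six-membered and a five-membered ring that share one nitrogen and one carbon. N9 is the ring nitrogen bonded to that shared nitrogen, and its other ring neighbour is a carbon bearing hydrogen. The five-membered ring carbon next to the shared nitrogen carries a phenyl ring with a methyl group, and the ring carbon beside it carries an amide group whose nitrogen bears an ethyl and a hydroxyethyl group. In the bromoethane, C2 bears Br4, a methyl group and two hydrogens. In the product, N9 bears the ethyl group and a formal positive charge, and Br4 appears as bromide. N9-C2 forms and C2-Br4 breaks. In kind, the step is an SN2 attack on an alkyl halide by a pyridine-type nitrogen.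

How high is the saddle point of this step? Does its height remain one number when the kind of energy changes, and when the count begins elsewhere? As a convention, numbers mean gas-phase electronic energy, measured from the separated molecules, unless said otherwise. The origin of the coordinates and energies is a neural network potential named OrbMol v2. On this basis the saddle point has a barrier that comes to 35.7 kcal/mol in electronic energy above the isolated molecules. The path was followed from one initial conformer.

The next kind of energy is free energy. In the treatment of low modes after Grimme, the entropy of each vibration lies between that of a harmonic oscillator and that of a free rotor, the softer vibrations lying closer to the rotor, while zero-point energy and enthalpy stay harmonic. The same saddle point then shows a barrier that comes to 48.7 kcal/mol in free energy (Grimme's treatment of low modes, 1 atm and 298 K) above the separated molecules. On the scale of free energy, the barrier counted from the separated molecules lies 13.0 kcal/mol above its value in electronic energy.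

The count can also begin elsewhere, at the minimum in which the substrate and the bromoethane form one associated pair. For the saddle point, this second zero gives a barrier that comes to 43.0 kcal/mol in electronic energy above the two partners' complex. The electronic barrier is 7.3 kcal/mol higher from the complex of both partners than from the isolated molecules. Returning to free energy, the saddle point has a barrier that comes to 43.3 kcal/mol in free energy above the two partners' complex. The potential was fitted to ωB97M-V in def2-TZVPD.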